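The question is how the bonds change in the step `COC(=O)[N-:1][N+:7](C)=[CH2:4].CC(=O)[C:5]#[CH:9]>>COC(=O)[N:1]1[N:7](C)[CH2:4][CH:9]=[C:5]1C(C)=O`, and how high its barrier is. Partner A is `[CH2:4]=[N+:7](C)[N-:1]C(=O)OC`, which bears N1, C4 and N7, and partner B is `[CH:9]#[C:5]C(C)=O`, which bears C5 and C9. In partner A, N1 carries the negative charge and bears the methyl ester group, whose carbonyl carbon is bonded directly to N1. N7 carries the positive charge and a methyl group, and it is doubly bonded to C4, a methylene end with two hydrogens and no other substituent. In partner B, the acetyl group stands on C5, while C9 is the terminal alkyne carbon and bears one hydrogen. The step drawn here, read from left to right, is a 1,3-dipolar cycloaddition of an azomethine imine to an alkyne.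

The product is `COC(=O)[N:1]1[C:5](C(C)=O)=[CH:9][CH2:4][N:7]1C`, and its drawing has a five-membered ring holding two adjacent nitrogens. Two bonds form: C4-C9 joins the methylene end to the terminal alkyne carbon, and N1-C5 joins the ester-bearing nitrogen to the acetyl-bearing carbon. C4-N7 drops to a single bond, and the triple bond C9-C5 is drawn as a double bond in the product.

Three matters are open: how far each new bond has come at the saddle point, which partner gives electrons, and what the step costs. Start with the geometry of the saddle point, which has a single imaginary frequency of 333i cm-1. The two forming bonds have lengths of 2.15 Å for C4-C9 and 2.47 Å for N1-C5 at the transition state. The bond orders are of Wiberg's kind, in the IAO basis and the charges are IAO charges, at B3LYP-D3(BJ)/def2-SVP. How far has each new bond come in electronic terms? The calculation finds C4-C9 with a bond order of 0.34 at the transition state and N1-C5 with a bond order of 0.17. Put as progress, C4-C9 has made 33% of its change in bond order, and N1-C5 has made 16% of its change in bond order. And the old multiple bonds? They stand at C4-N7 with a bond order of 1.40 and C9-C5 with a bond order of 2.51.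

Where does this point lie between the two ends of the path? The saddle point is early, and on average the two forming bonds stand at 24% of their change in bond order at the transition state. What is the sequence of events? Along the path the bonds change in one stage, and along the path C4-C9 changes before N1-C5.

Which partner gives electrons to the other? Among the frontier orbitals, the gap from the HOMO of partner A to the LUMO of partner B at B3LYP-D3(BJ)/def2-SVP, 4.3 eV, is smaller than the gap from the HOMO of partner B to the LUMO of partner A at B3LYP-D3(BJ)/def2-SVP, 5.8 eV. At the saddle point, partner A has given up 0.11 e of charge at the transition state, and partner B has taken up 0.11 e of charge at the transition state.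

How high is the climb, and where does the step end? For the energies, unless something else is named, barriers are counted from the complex of the two partners and given in electronic energy, in the gas phase, at ωB97M-V/def2-TZVP//B3LYP-D3(BJ)/def2-SVP. The calculation puts the climb at a barrier of 10.9 kcal/mol at ωB97M-V/def2-TZVP//B3LYP-D3(BJ)/def2-SVP in the gas phase, in electronic energy, above the complex of the two partners. The step closes with a reaction energy of -57.8 kcal/mol at ωB97M-V/def2-TZVP//B3LYP-D3(BJ)/def2-SVP in the gas phase, in electronic energy, between the minima at the two ends of the path.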